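Take the step as drawn: `O=[N+]([O-])[c:4]1nc[cH:1][n:2][n:8]1.COc1cccc([C:3]#[CH:6])c1>>COc1cccc(-[c:3]2[cH:1]cn[c:4]([N+](=O)[O-])[cH:6]2)c1.[N:2]#[N:8]`. The six-membered ring of `O=[N+]([O-])[c:4]1nc[cH:1][n:2][n:8]1` holds three nitrogen atoms. A nitro group stands on C4, and C4 is bonded to N8. C1 carries a hydrogen and is bonded to N2, and N2 is bonded to N8. In `[CH:6]#[C:3]c1cccc(OC)c1` the triple bond joins C3, which bears the methoxyphenyl ring, to C6, which bears a hydrogen. As drawn, C4-C6 and C1-C3 form, C4-N8 and N2-C1 break, and N2 and N8 leave as dinitrogen.

The step drawn here, read from left to right, is a Diels-Alder reaction of a triazine or pyridazine with an alkyne in which dinitrogen leaves in the same kinetic step. From the saddle point the path followed at this level leads down to the aromatic ring and dinitrogen and passes the bicyclic adduct's geometry without stopping at a minimum.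

What has to be known next? How high is the barrier of this step, and is that one number or several? Which kind of energy is meant, and where does the count begin? The terms come first: here the level is ωB97M-V/def2-TZVP//B3LYP-D3(BJ)/def2-SVP in the gas phase, energies are told in electronic energy and a barrier is measured from the separated molecules, save where something else is named. On these terms the step has a barrier that comes to 19.4 kcal/mol in electronic energy above the separated molecules at ωB97M-V/def2-TZVP//B3LYP-D3(BJ)/def2-SVP in the gas phase.

What happens once zero-point energy is counted? The step then has a barrier that comes to 19.8 kcal/mol in electronic energy with zero-point energy above the separated molecules at ωB97M-V/def2-TZVP//B3LYP-D3(BJ)/def2-SVP in the gas phase. And enthalpy? Here the step has a barrier that comes to 19.4 kcal/mol in enthalpy above the separated molecules at ωB97M-V/def2-TZVP//B3LYP-D3(BJ)/def2-SVP in the gas phase. What does free energy make of it? Next in line is a barrier that comes to 32.9 kcal/mol in free energy (harmonic, 1 atm) above the separated molecules at ωB97M-V/def2-TZVP//B3LYP-D3(BJ)/def2-SVP in the gas phase.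

The vibrations need a closer look. In the treatment of low modes after Grimme, each vibration's entropy lies between that of a harmonic oscillator and that of a free rotor, the softer the vibration, the closer to the rotor, while zero-point energy and enthalpy stay harmonic. That treatment yields a barrier that comes to 34.1 kcal/mol in free energy (low modes after Grimme, 1 atm) above the separated molecules at ωB97M-V/def2-TZVP//B3LYP-D3(BJ)/def2-SVP in the gas phase.

Does the standard state count as well? One answer is a barrier that comes to 31.0 kcal/mol in free energy (harmonic, 1 M) above the separated molecules at ωB97M-V/def2-TZVP//B3LYP-D3(BJ)/def2-SVP in the gas phase. Its partner is a barrier that comes to 32.3 kcal/mol in free energy (low modes after Grimme, 1 M) above the separated molecules at ωB97M-V/def2-TZVP//B3LYP-D3(BJ)/def2-SVP in the gas phase.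

Every figure so far starts from one zero. Is there another? The two partners also form a complex. The step then has a barrier that comes to 29.3 kcal/mol in electronic energy above the complex of the two partners at ωB97M-V/def2-TZVP//B3LYP-D3(BJ)/def2-SVP in the gas phase. Beside it stands a barrier that comes to 29.6 kcal/mol in free energy (low modes after Grimme, 1 M) above the complex of the two partners at ωB97M-V/def2-TZVP//B3LYP-D3(BJ)/def2-SVP in the gas phase. How far apart do the two zeros lie? Counted from the complex of the two partners the barrier in electronic energy at B3LYP-D3(BJ)/def2-SVP in the gas phase is 13.5 kcal/mol higher than counted from the separated molecules. The depth of the complex is no sharp number here: in a double-zeta basis close partners borrow each other's basis functions, and that lowers both the complex and the transition state by a few kcal/mol against the separated molecules.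

Where does the step lead? The step ends on a -97.0 kcal/mol reaction energy in electronic energy between the minima at the two ends of the path at B3LYP-D3(BJ)/def2-SVP in the gas phase. The path also carries a -101.1 kcal/mol reaction energy in electronic energy between the minima at the two ends of the path at ωB97M-V/def2-TZVP//B3LYP-D3(BJ)/def2-SVP in the gas phase.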